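Which bonds have to be made and broken in `CO/[CH:6]=[CH:8]/[O:3][CH2:9]/[CH:4]=[CH:2]\C>>CO[C@H:6]([C@H:2](C)[CH:4]=[CH2:9])[CH:8]=[O:3]`, and what sits at the reacting atoms? C6-C2 has to be made and O3-C9 has to be broken. As drawn, from left to right, this step is a Claisen-type [3,3]-sigmatropic rearrangement of an allyl vinyl or allyl aryl ether, sulfide or amine. The reactant is an open-chain ether in which O3 links the vinyl carbon C8 to the methylene carbon C9. C6-C8 is the double bond of the vinyl part, and C6 carries a methoxy group trans to O3 across it. C4-C2 is the double bond of the allyl part, and C2 carries a methyl group cis to C9 across it. C8-O3 rises to a double bond, giving the aldehyde group of the product. C9-C4 rises to a double bond, giving a terminal vinyl group on C2. C6-C8 drops to a single bond, and C4-C2 drops to a single bond. The new bond in the product joins two stereocentres, C6 with its methoxy group and C2 with its methyl group. Each barrier stands above the reactant at its lowest located minimum; the structures are the gas-phase ones throughout, and a solvent model is laid on them in single-point calculations; one level serves throughout, B3LYP-D3(BJ)/def2-SVP, and the energies are electronic. This step's barrier stands at 22.4 kcal/mol in the gas phase and at 21.0 kcal/mol in a conductor-like polarizable continuum model of acetonitrile; that makes a shift of -1.4 kcal/mol. With 2,229 steps of this class counted, the median of the shifts is -1.2 kcal/mol, and -2.1 kcal/mol to -0.2 kcal/mol is the span of eight in ten; this step, itself counted, lies within that span. With a further step of the class in view, the estimate of the barrier in the conductor-like model of acetonitrile is the value in the gas phase less 1.2 kcal/mol, in most cases within 1.0 kcal/mol, the farthest that the span runs from its median; such a margin leaves the continuum model's own error aside; with 1.0 kcal/mol of margin on 1.2 kcal/mol, eight cases of ten share the sign of the shift, while its size runs from -2.1 kcal/mol to -0.2 kcal/mol. Taking this step as the case, 22.4 kcal/mol less 1.2 kcal/mol is 21.2 kcal/mol, beside 21.0 kcal/mol computed in the conductor-like model of acetonitrile, and that leaves 0.2 kcal/mol, inside the margin; had nothing been taken off, 1.4 kcal/mol would lie between the two.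

How often such an estimate holds was counted on some computed cases of the class; for further cases it may hold less often.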